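`C[C:9]#[CH:4].C1CC1[S:5][OH:1]>>C/[CH:9]=[CH:4]/[S@:5](C1CC1)=[O:1]` is the cyclopropyl member and `C[C:9]#[CH:4].c1cncc([S:5][OH:1])c1>>C/[CH:9]=[CH:4]/[S@@:5](c1cccnc1)=[O:1]` the 3-pyridyl member.

The two reactions shown share their class: either one, taken from left to right as drawn, is a syn addition of a sulfenic acid to an alkyne over five centres, giving the vinyl sulfoxide.

Constant across both: the left-hand side holds two molecules, propyne and a sulfenic acid. In propyne, C4 is the terminal carbon carrying one hydrogen, and C9 carries the methyl group. In the acid, S5 is bonded to O1, and O1 carries H1. The right-hand side holds one molecule, the vinyl sulfoxide. Two bonds are new there, C9-H1 and C4-S5, and O1-H1 is gone. C9-C4 is drawn triple on the left-hand side and double on the right-hand side; the sulfur-oxygen bond is drawn single on the left-hand side and double on the right-hand side.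

The one change from member to member is the group on S5. In the cyclopropyl member it is a cyclopropyl group, a three-membered carbon ring. In the 3-pyridyl member it is a 3-pyridyl group, a six-membered ring with one nitrogen, which stands two ring bonds from the carbon bonded to S5. On both sides of either reaction, a ring carbon is bonded directly to S5. S5 has a bond that forms, so the varied group stands on a reacting atom.

Structures are not part of the comparison: reactants and products are those optimised at B3LYP-D3(BJ)/def2-SVP for both levels; two reaction energies within 1.0 kcal/mol of each other are too close to call; otherwise the more negative one is named as the lower; neither the kind of energy nor the medium changes: each number is an electronic reaction energy in the gas phase; either member's reaction energy is a difference between the separate, relaxed molecules of the two sides: right-hand side less left-hand side.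

The reaction energies at M06-2X/def2-TZVP are -26.8 kcal/mol (the cyclopropyl member) and -24.6 kcal/mol (the 3-pyridyl member); the difference comes to 2.2 kcal/mol, and the lower value belongs to the cyclopropyl member.

At ωB97M-V/def2-TZVP the reaction energy of the cyclopropyl member is -29.3 kcal/mol and that of the 3-pyridyl member -28.0 kcal/mol: a difference of 1.3 kcal/mol, and the cyclopropyl member lies lower.

The difference, the 3-pyridyl member's reaction energy less the cyclopropyl member's, is itself a reaction energy: that of a formal exchange, the 3-pyridyl member's reaction run forwards and the cyclopropyl member's run backwards.

On going from M06-2X/def2-TZVP to ωB97M-V/def2-TZVP the reaction energy of the cyclopropyl member shifts by -2.5 kcal/mol, the one of the 3-pyridyl member by -3.4 kcal/mol; that takes the difference from +2.2 kcal/mol to +1.3 kcal/mol: a change of 0.9 kcal/mol.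

In this class, where 279 pairs of 200 reactions are counted, a reaction energy shifts by 2.9 kcal/mol in the median, a difference by 0.2 kcal/mol (sizes only); eight in ten differences change by 0.7 kcal/mol at most; a lower member is named at M06-2X/def2-TZVP in 184 pairs; at ωB97M-V/def2-TZVP that member stays lower in 170, gives way in none, and the call is too close in 14; the pairs counted for the class include this pair.

If a pair is a new one of this class, estimate the difference at ωB97M-V/def2-TZVP by the one at M06-2X/def2-TZVP; eight times out of ten the two lie within 0.7 kcal/mol; the lower member stays the lower in 170 of 184 pairs that can be ranked; a difference changes by 0.2 kcal/mol in the median, a reaction energy on its own shifts by 2.9 kcal/mol: at least twice as much; the accuracy of either level is not what these counts test.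

In this pair the difference changes by 0.9 kcal/mol, outside the rule's 0.7 kcal/mol; at M06-2X/def2-TZVP as at ωB97M-V/def2-TZVP, the lower reaction energy belongs to the cyclopropyl member.

How often such an estimate holds was counted on some computed cases of the class; for further cases it may hold less often.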